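`N/[CH:8]=[C:7](\N)C[C:1](O)=[O:5]`

Both reactants carry the same chain: a double bond between C8 and C7, an amino group on each of these two carbons, and one methylene group that links C7 to the carboxylic acid carbon C1, whose carbonyl oxygen is O5. The hydrogen member is `N/[CH:8]=[C:7](\N)C[C:1](=[O:5])O` and the hydroxy member is `N/[C:8](O)=[C:7](\N)C[C:1](=[O:5])O`. The one group that varies sits on C8, an atom that itself takes on a new bond.

What has to happen? C1-C7 forms and closes a three-membered ring. C8-O5 forms and closes a four-membered ring. The labelled reaction of the hydrogen member is `N/[CH:8]=[C:7](\N)C[C:1](O)=[O:5]>>N[CH:8]1[O:5][C:1]2(O)C[C:7]21N`, and the four reacting atoms make a ring of four at the transition state.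

What would one expect from the change on C8? The forecaster reasoned that positive character would build up at C8 while C7 pushes toward C1. It reasoned that a hydroxy group beside the amino group on C8 would be a second donor and should steady that charge. The forecaster thought the double bond would also attack C1 more readily. It expected the counter-effects of a hydroxy group on C8 to weigh less.

How high are the two climbs? As a convention, barriers are counted from the minimum at the reactant end of the path; unless something else is named they are given in electronic energy, in the gas phase, at ωB97M-V/def2-TZVP//B3LYP-D3(BJ)/def2-SVP. On the order of the two members, the blind forecast that the hydroxy member would have the lower barrier holds: the barrier in electronic energy above the minimum at the reactant end of the path at ωB97M-V/def2-TZVP//B3LYP-D3(BJ)/def2-SVP in the gas phase for the hydroxy member, 56.7 kcal/mol, is lower than that for the hydrogen member, 61.9 kcal/mol. The calculation finds that the barrier in electronic energy above the minimum at the reactant end of the path at ωB97M-V/def2-TZVP//B3LYP-D3(BJ)/def2-SVP in the gas phase of the hydroxy member lies 5.2 kcal/mol below that of the hydrogen member. On the size of that difference, the blind forecast of 4.0 kcal/mol for the gap by which the hydroxy member would lie below the other, both barriers taken in electronic energy above the minimum at the reactant end of the path at ωB97M-V/def2-TZVP//B3LYP-D3(BJ)/def2-SVP in the gas phase, came out 1.2 kcal/mol too small, which counts as a hit.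

Where do the two steps end? According to the calculation, the reaction energy in electronic energy between the minima at the two ends of the path at ωB97M-V/def2-TZVP//B3LYP-D3(BJ)/def2-SVP in the gas phase for the hydrogen member, 47.7 kcal/mol, and that for the hydroxy member, 47.0 kcal/mol, are about the same.

How far have the bonds come at each saddle point? For what comes next, bond orders are Wiberg bond orders in the IAO basis, at B3LYP-D3(BJ)/def2-SVP. In the calculation at the transition state of the hydrogen member, C8-O5 is less advanced than C1-C7, and C1-C7 is further along than C8-O5 at the transition state of the hydroxy member. On evenness the calculation finds that the synchronicity at the transition state of the hydrogen member, 0.64, and that at the transition state of the hydroxy member, 0.63, are about the same. For the average progress it gives that the mean share of their change in bond order that the two forming bonds have made at the transition state of the hydroxy member, 67%, is larger than that at the transition state of the hydrogen member, 59%. In the calculation the transition state of the hydrogen member is central, while the transition state of the hydroxy member is late.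

The varied group stands on C8. C8-O5 is the bond to ask about next, and the calculation finds that C8-O5 at the transition state of the hydroxy member, 1.99 Å, is shorter than that bond at the transition state of the hydrogen member, 2.04 Å. For the other new bond it finds that C1-C7 at the transition state of the hydrogen member, 1.59 Å, is longer than that bond at the transition state of the hydroxy member, 1.53 Å.

Which C1-C7 distance goes with the lower barrier here?

In this pair the lower barrier in electronic energy above the minimum at the reactant end of the path at ωB97M-V/def2-TZVP//B3LYP-D3(BJ)/def2-SVP in the gas phase goes with the shorter C1-C7 distance at the transition state.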